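In `COC(=O)C[N+:4](=[CH2:3])[O-:2].C1[CH:6]=[CH:9]1>>COC(=O)C[N:4]1[CH2:3][C@H:6]2C[C@H:9]2[O:2]1`, C3-C6 and O2-C9 are the bonds that have to be made, but what else changes, and what should I allow for on the barrier of a step like this?

As drawn, from left to right, this step is a 1,3-dipolar cycloaddition of a nitrone to an alkene.

Start with the molecules. The nitrone is `[CH2:3]=[N+:4]([O-:2])CC(=O)OC`. Its reacting atoms run in a chain: C3 is a methylene end, joined by a double bond to N4, and N4 is joined by a single bond to O2. N4 carries a formal positive charge and O2 a formal negative charge. The remaining group on N4 is a methylene linked to a methyl ester, and that ester stands outside the bonds that change. The alkene is `[CH:9]1=[CH:6]C1`, cyclopropene: C6 and C9 each bear one hydrogen and are joined by the double bond, and an unlabelled methylene closes the three-membered ring with them.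

C3-C6 forms between the methylene end of the nitrone and one alkene carbon. O2-C9 forms between the oxygen and the other alkene carbon. Nothing is broken as drawn. C3-N4 drops to a single bond, and C6-C9 drops to a single bond. N4-O2 is drawn as a single bond on both sides of the arrow. At the saddle point the reacting atoms form a ring of five atoms, and the shape is endo.

The product `COC(=O)C[N:4]1[CH2:3][C@H:6]2C[C@H:9]2[O:2]1` holds a new five-membered ring of one nitrogen, one oxygen and three carbons, fused at C6 and C9 to the three-membered ring. N4 and O2 have lost their formal charges, and C6 and C9 are stereocentres as drawn, each still bearing its hydrogen.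

Geometries from B3LYP-D3(BJ)/def2-SVP; on them electronic energies in the gas phase, barriers from the complex of the two partners. The two molecules first bind to a complex that lies 5.3 kcal/mol below them at B3LYP-D3(BJ)/def2-SVP; from the separated molecules the saddle point stands at 0.9 kcal/mol: the barriers here count from the complex, where the climb starts. The depth of the complex is no sharp number here: in a double-zeta basis close partners borrow each other's basis functions, and that lowers both the complex and the transition state by a few kcal/mol against the separated molecules. At B3LYP-D3(BJ)/def2-SVP this step's barrier is 6.2 kcal/mol, at ωB97M-V/def2-TZVP 8.9 kcal/mol: a move by +2.7 kcal/mol. The 386 steps of its class computed alike show +2.8 kcal/mol in the median for that change, eight of ten between +1.4 kcal/mol and +4.1 kcal/mol: this step lies inside that span. A next step of this class computed alike: its barrier at B3LYP-D3(BJ)/def2-SVP plus the class's median, give or take 1.4 kcal/mol, is what to expect at ωB97M-V/def2-TZVP: it held in eight of ten or more of these steps. On this step itself 6.2 kcal/mol with the median added gives 9.0 kcal/mol, 0.1 kcal/mol from the 8.9 kcal/mol at ωB97M-V/def2-TZVP: within that allowance; taken as it is, the barrier at B3LYP-D3(BJ)/def2-SVP misses that at ωB97M-V/def2-TZVP by 2.7 kcal/mol; this step is one of the 386 steps counted.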